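I have two reagents in front of me, and at the reactant end of the path they are two separate molecules. One is `C#CC(C)(C)[N+](=O)[O-]`: a carbon carrying two methyl groups and a nitro group, with a carbon-carbon triple bond attached that ends in a hydrogen. The other is `CB(C)Cl`: a boron atom with two methyl groups and one chlorine. Drawn with labels on the reacting atoms, the step is `CC(C)([N+](=O)[O-])[C:7]#[CH:6].C[B:4](C)[Cl:2]>>CC(C)([N+](=O)[O-])/[C:7](=[CH:6]/[B:4](C)C)[Cl:2]`.

Now read the drawing. On the alkyne, C6 is the end carbon, the one with the hydrogen, and C7 is the inner carbon, joined to the carbon that bears the nitro group. On the left of the arrow, B4 is bonded to Cl2. On the right, B4 is bonded to C6 and Cl2 is bonded to C7. So three drawn bonds are in play: C6-B4 forms, C7-Cl2 forms and B4-Cl2 breaks. The link C6-C7 is drawn triple on the left and double on the right. The nitro group and all the methyl groups appear on both sides unchanged. The step drawn here, read from left to right, is a haloboration of an alkyne, boron and the halogen adding to one side over four centres.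

From here on I lean on the calculation, so a word on the numbers. What follows is electronic energy at B3LYP-D3(BJ)/def2-SVP in the gas phase, with each barrier counted from the complex of the two partners, wherever nothing else is named. The bond orders are of Wiberg's kind, in the IAO basis and the charges are IAO charges.

Three distances are the ones to watch: C6-B4, C7-Cl2 and B4-Cl2. 1% into the stretch of the path in which the bonds change, the electronic energy at B3LYP-D3(BJ)/def2-SVP in the gas phase stands at 7.2 kcal/mol above the complex of the two partners; C6-B4 is 2.45 Å long (bond order 0.09), C7-Cl2 is 2.99 Å long (0.00), B4-Cl2 is 1.81 Å long (1.08).

Where on this stretch does the transition state lie? The transition state is reached at 37% of the stretch of the path in which the bonds change. Judged by how far the bond changes have come, the transition state is early. How high is the climb to it? The calculation gives a 19.6 kcal/mol barrier in electronic energy above the complex of the two partners at B3LYP-D3(BJ)/def2-SVP in the gas phase. Right beside it stands a 21.9 kcal/mol barrier in electronic energy above the complex of the two partners at ωB97M-V/def2-TZVP//B3LYP-D3(BJ)/def2-SVP in the gas phase. The path runs in one stage.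

Do the two new bonds, C6-B4 and C7-Cl2, change together, or one after the other? Along the path C7-Cl2 lags behind C6-B4. By what point has each of them made half of its change? C6-B4 has made half of its change by 30% of the stretch of the path in which the bonds change, and C7-Cl2 has made half of its change by 49% of that stretch. And the bond that breaks, B4-Cl2? B4-Cl2 has made half of its change by 47% of that stretch.

Now look again at C6-B4, C7-Cl2 and B4-Cl2, with chlorine on its new carbon. 98% into the stretch of the path in which the bonds change, the electronic energy at B3LYP-D3(BJ)/def2-SVP in the gas phase stands at 7.2 kcal/mol below the complex of the two partners; C6-B4 is 1.58 Å long (bond order 0.95), C7-Cl2 is 1.79 Å long (0.96), B4-Cl2 is 2.71 Å long (0.11). From the point at 98% of that stretch the energy has 2.5 kcal/mol yet to fall to the minimum at the product end of the path. Over the step as a whole there is a reaction energy that comes to -9.7 kcal/mol in electronic energy between the minima at the two ends of the path at B3LYP-D3(BJ)/def2-SVP in the gas phase.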